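Exam question: trace the reaction `[CH:6]#[N+:2][CH2-:7].FC(F)(F)OC[C:5]#[CH:9]>>FC(F)(F)OC[C:5]1=[CH:9][CH:6]=[N:2][CH2:7]1` along its path from the reactant end to the product end.

The answer starts at the reactant end, with two separate molecules. One partner, `[CH:6]#[N+:2][CH2-:7]`, is a chain of three heavy atoms: C6, N2 and C7. C6 bears one hydrogen and is joined to N2 by a triple bond. N2 carries the formal positive charge. C7 is a methylene end, bound to N2 by a single bond, and it carries the formal negative charge. The other partner, `FC(F)(F)OC[C:5]#[CH:9]`, holds a triple bond between C5 and C9. C9 is the terminal carbon and bears one hydrogen. C5 bears a methylene group, and that group is linked to an oxygen atom carrying the trifluoromethyl group.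

Two bonds form in the drawing: C6-C9 joins the end of the chain at C6 to the terminal carbon of the triple bond, and C7-C5 joins the methylene end to the carbon that bears the substituent. No bond breaks in the drawing. The drawn product has a double bond between C5 and C9 and another between C6 and N2. Going round its ring, the atoms run C5, C9, C6, N2, C7 and back to C5. The product `FC(F)(F)OCC1=CC=NC1` has a five-membered ring with one nitrogen atom in it. The step drawn here, read from left to right, is a 1,3-dipolar cycloaddition of a nitrile ylide to an alkyne.

Throughout, energies are given in electronic energy at B3LYP-D3(BJ)/def2-SVP in the gas phase, unless something else is named, and a barrier is counted from the complex of the two partners, and by bond order is meant the Wiberg bond order in the IAO basis. The distances to watch along the path are those from C6 to C9 and from C7 to C5. In the calculation, at 2% of the stretch of the path in which the bonds change the electronic energy at B3LYP-D3(BJ)/def2-SVP in the gas phase is 4.4 kcal/mol above the complex of the two partners, with C6-C9 at 2.67 Å (bond order 0.08), C7-C5 at 2.81 Å (0.06).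

Where does the transition state lie on that stretch? The transition state lies at 25% of the stretch of the path in which the bonds change. How high is the barrier? The calculation finds a barrier in electronic energy above the complex of the two partners at B3LYP-D3(BJ)/def2-SVP in the gas phase that comes to 7.2 kcal/mol, and right beside it stands a barrier in electronic energy above the complex of the two partners at ωB97M-V/def2-TZVP//B3LYP-D3(BJ)/def2-SVP in the gas phase that comes to 8.8 kcal/mol. How far have the bond changes come at the transition state? Judged by how far the bond changes have come at the transition state, 19% on average (under 40% early, over 60% late), the transition state is early; the per cent of the stretch says where it lies on the way, which is another measure. The path runs in one stage.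

The atoms to look at next are again C6 and C9, and C7 and C5. In the computed path, at 73% of the stretch of the path in which the bonds change the electronic energy at B3LYP-D3(BJ)/def2-SVP in the gas phase is 37.1 kcal/mol below the complex of the two partners, with C6-C9 at 1.76 Å (bond order 0.89), C7-C5 at 2.04 Å (0.76). At 73% of that stretch the path is not yet at its end: the energy there lies 54.4 kcal/mol above the minimum at the product end of the path. The computed step has a reaction energy in electronic energy between the minima at the two ends of the path at B3LYP-D3(BJ)/def2-SVP in the gas phase that comes to -91.5 kcal/mol.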